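Question: for the rearrangement `FC(F)(F)O[c:5]1[c:9]([O:2][CH2:8][CH:3]=[CH2:11])cc[cH:10][cH:7]1>>FC(F)(F)O[C@:5]1([CH2:11][CH:3]=[CH2:8])[C:9](=[O:2])C=C[CH:10]=[CH:7]1`, how high is the barrier when different levels of theory are applied to the same optimised structures?

The bonds come before any energy. C5-C11 forms, and O2-C8 breaks. The allyl group of `[CH2:11]=[CH:3][CH2:8][O:2][c:9]1cc[cH:10][cH:7][c:5]1OC(F)(F)F` therefore leaves the ether oxygen O2 and arrives, turned end for end, on C5, the ring carbon that already bears the trifluoromethoxy group. Around these two events the drawn structures shift as follows: C9-O2 rises to a double bond, C8-C3 rises to a double bond, and C3-C11 drops to a single bond. C5 becomes a carbon with four single bonds in `[CH2:8]=[CH:3][CH2:11][C@:5]1(OC(F)(F)F)[CH:7]=[CH:10]C=C[C:9]1=[O:2]`, and the ring beside it is drawn as a dienone. At the saddle point six of the eight labelled atoms, namely O2, C8, C3, C11, C5 and C9, form a ring in a boat shape, while C10-C7 lies outside that ring. The saddle point and the minima on both sides were optimised at B3LYP-D3(BJ)/def2-SVP; every other level enters as a single point on those structures.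

What is open? How high is the barrier at the level of the geometries? What does each of the other levels give for it? How does the energy of the dienone stand against that of the ether?

A convention is needed here: barriers are counted from the reactant at its lowest located minimum; unless something else is named they are given in electronic energy, in the gas phase, at B3LYP-D3(BJ)/def2-SVP. For the allyl shift, keeping the structures of the saddle point and of the minima on both sides as B3LYP-D3(BJ)/def2-SVP gave them, the barrier in electronic energy above the reactant at its lowest located minimum in the gas phase is 37.4 kcal/mol at B3LYP-D3(BJ)/def2-SVP, 40.5 kcal/mol at B3LYP/6-31G(d), 35.8 kcal/mol at B3LYP-D3(BJ)/6-31G(d), 45.8 kcal/mol at M06-2X/6-31G(d) and 40.6 kcal/mol at PBE0-D3(BJ)/def2-TZVP.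

Next the two sides of the reaction. At the level of the geometries the calculation finds a reaction energy of 12.6 kcal/mol in electronic energy between the separate, relaxed molecules of the two sides at B3LYP-D3(BJ)/def2-SVP in the gas phase. Of the single points, one yields a reaction energy of 13.7 kcal/mol in electronic energy between the separate, relaxed molecules of the two sides at B3LYP/6-31G(d)//B3LYP-D3(BJ)/def2-SVP in the gas phase. With the dispersion term included there is a reaction energy of 10.8 kcal/mol in electronic energy between the separate, relaxed molecules of the two sides at B3LYP-D3(BJ)/6-31G(d)//B3LYP-D3(BJ)/def2-SVP in the gas phase. A further one yields a reaction energy of 13.0 kcal/mol in electronic energy between the separate, relaxed molecules of the two sides at M06-2X/6-31G(d)//B3LYP-D3(BJ)/def2-SVP in the gas phase. The remaining one has a reaction energy of 13.1 kcal/mol in electronic energy between the separate, relaxed molecules of the two sides at PBE0-D3(BJ)/def2-TZVP//B3LYP-D3(BJ)/def2-SVP in the gas phase.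

Now the shifts of the barrier, in the same order of levels. Going from B3LYP-D3(BJ)/def2-SVP to B3LYP/6-31G(d)//B3LYP-D3(BJ)/def2-SVP, in electronic energy in the gas phase, raises the barrier, counted from the reactant at its lowest located minimum, by 3.1 kcal/mol. Going from B3LYP-D3(BJ)/def2-SVP to B3LYP-D3(BJ)/6-31G(d)//B3LYP-D3(BJ)/def2-SVP, in electronic energy in the gas phase, lowers the barrier, counted from the reactant at its lowest located minimum, by 1.6 kcal/mol. Going from B3LYP-D3(BJ)/def2-SVP to M06-2X/6-31G(d)//B3LYP-D3(BJ)/def2-SVP, in electronic energy in the gas phase, raises the barrier, counted from the reactant at its lowest located minimum, by 8.3 kcal/mol. Going from B3LYP-D3(BJ)/def2-SVP to PBE0-D3(BJ)/def2-TZVP//B3LYP-D3(BJ)/def2-SVP, in electronic energy in the gas phase, raises the barrier, counted from the reactant at its lowest located minimum, by 3.2 kcal/mol.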